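Which bonds change in this step? Here is the drawing: `Cc1nc(Nc2ccc(F)cc2)nc2c1[C:8](=[O:7])CC(C)(C)C2.[FeH2:3]<-1<-2(<-[P:6](C)(C)CC[NH:4]1CC[P:5]2(C)C)<-[C-]#[O+]>>Cc1nc(Nc2ccc(F)cc2)nc2c1[C@@H:8]([O-:7])CC(C)(C)C2.[FeH+:3]<-1<-2(<-[NH:4](CC[P:6]2(C)C)CC[P:5]1(C)C)<-[C-]#[O+]`. In the drawing C8-H3a forms, and Fe3-H3a breaks. In kind, the step is a hydride transfer from iron to a carbonyl carbon, which gives an ion pair. The ligands of Fe3 at the start include carbon monoxide and an amine pincer with two dimethylphosphino arms. H3a and H3b are hydrides on Fe3, and N4 carries H4. The neural network potential OrbMol v2 produced both geometries and energies. The acceptor C8 is bonded to O7 and belongs to a ring fused to a pyrimidine, and that pyrimidine bears a methyl group and a fluorophenylamino group. The two drawn molecules lie together as one complex at the start.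

The forecaster had the drawing, the kind of step, the method and a note on the starting form, but no number. The forecaster reasoned that H3a stood opposite H3b, two strong donors competing across the iron, which left the Fe3-H3a bond weak and rich in electrons. It judged that the electron-rich phosphine arms and the amine, with only one carbon monoxide pulling the other way, pushed still more density onto H3a, and that the methyl groups on phosphorus left the approach open. It reasoned that C8 was more electrophilic than a simple aryl ketone carbon, being attached to an electron-poor diazine, with only the ring methyl beside it adding some crowding. It expected that O7 could take a hydrogen bond from H4 as charge built, which suggested an outer-sphere transfer with a fairly easy barrier. Separating charge in the gas phase looked costly, yet the forecaster judged that a tight ion pair, held by that hydrogen bond and by attraction to the cationic iron, together with the new C8-H3a bond, would pay it back and leave the step slightly downhill. The saddle point was pictured as early to middling, with Fe3-H3a stretched only a little and C8-H3a still long.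

OrbMol v2 was fitted to ωB97M-V/def2-TZVPD; a small network taught at this level on like steps corrected its electronic energies. All three points were computed with paired spins, as a singlet. Barriers are counted from the starting form, in gas-phase electronic energy. The path climbs to a saddle point 13.8 kcal/mol above the start. Just one starting arrangement and conformer of the partners was followed. The guess of 9.0 kcal/mol for the barrier was 4.8 kcal/mol too low. The second minimum sits 12.2 kcal/mol above the first, which leaves 1.6 kcal/mol for the reverse step. The guess for end minus start, -2.0 kcal/mol, turned out 14.2 kcal/mol too low. One barrier of the step, forward or back, is near the error of the method. Zero-point energy is missing from the electronic energies, and a hydrogen moves in this step.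

At the top of the barrier C8-H3a measures 1.54 Å, and Fe3-H3a is 1.65 Å at the top of the barrier. The guess of 1.72 Å for C8-H3a at the transition state proved 0.18 Å too long, and the guess for Fe3-H3a at the saddle point, 1.63 Å, proved 0.02 Å too short. O7···H4 is 1.90 Å at the top of the barrier, and at the top of the barrier N4-H4 stands at 1.03 Å. O7-C8 is 1.26 Å at the top of the barrier. At the top of the barrier Fe3-H3b reads 1.53 Å. At the top of the barrier Fe3-P5 is 2.20 Å, and at the top of the barrier Fe3-P6 is 2.19 Å. Bond lengths at the start and the end are left out, as too few were checked. The drawing leaves it out, but at the end H3a is still held by Fe3 as well. H4 stays on N4, and at the end it holds O7 in an ion pair, and its own move was not followed. Just this step of the cycle was calculated.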